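Let us put the step on the board and read it slowly: `Clc1ccc(/[CH:8]=[S+:3]/[O-:2])cc1.Br[C:7]#[CH:1]>>Clc1ccc([C@@H:8]2[S:3][O:2][CH:1]=[C:7]2Br)cc1`.

The forecaster thought of the left-hand molecule as a dipole with C8 and O2 at its ends and S3 in the middle. The step drawn here, read from left to right, is a 1,3-dipolar cycloaddition of a sulfine (a thiocarbonyl oxide) to an alkyne. Partner A is `[O-:2]/[S+:3]=[CH:8]/c1ccc(Cl)cc1`, which bears O2, S3 and C8, and partner B is `[CH:1]#[C:7]Br`, which bears C1 and C7.

Let us read off what the drawing gives us. C8 carries the chlorophenyl ring and one hydrogen, and S3 stands between C8 and O2. The bromine sits on C7, and C1 carries a hydrogen. Two bonds must form, C8-C7 and O2-C1. The product then has a five-membered ring running C8, S3, O2, C1, C7. The link between C7 and C1 is drawn triple on the left and double on the right, and the link between C8 and S3 goes from double to single.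

Before any number, we follow the forecast through. The forecaster thought the dipole a modest one. The forecaster reasoned that partner B should be a sluggish partner because its in-plane pi bond would have to bend out of linearity. The forecaster argued that a bimolecular step should carry a large entropic penalty on top of the electronic barrier. It inferred a free energy of activation from those costs.

For the lengths, the forecaster assumed that the carbon-carbon interaction would drive the reaction, so C8-C7 should be the more advanced bond. It reasoned that O2-C1 should trail since O2 would be the poorer end of the dipole. The forecaster judged both distances short of full bonds yet clear of a van der Waals contact. The forecaster pictured the alkyne already bent and concluded that the transition state should lie in the central region of the path.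

Now we turn to the calculation. Barriers are counted from the separated molecules; unless something else is named they are given in free energy (harmonic, 1 M), in the gas phase, at PBE0-D3(BJ)/def2-TZVP//B3LYP-D3(BJ)/def2-SVP.

Splitting up the electronic climb, we find that the 9.0 kcal/mol of electronic energy to distort partner A, the 11.1 kcal/mol of electronic energy to distort partner B and the electronic interaction energy of -11.3 kcal/mol between them add up to the barrier of 8.8 kcal/mol in electronic energy above the separated molecules at B3LYP-D3(BJ)/def2-SVP in the gas phase.

The free energy is the quantity we are after, and for this step the calculation has a barrier of 26.2 kcal/mol in free energy (harmonic, 1 M) above the separated molecules at PBE0-D3(BJ)/def2-TZVP//B3LYP-D3(BJ)/def2-SVP in the gas phase. The blind forecast of 27.0 kcal/mol for the barrier in free energy (harmonic, 1 M) above the separated molecules at PBE0-D3(BJ)/def2-TZVP//B3LYP-D3(BJ)/def2-SVP in the gas phase was 0.8 kcal/mol too high, which counts as a hit.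

Across the whole step we then write down a reaction energy of -43.9 kcal/mol in free energy (harmonic, 1 M) between the separate, relaxed molecules of the two sides at PBE0-D3(BJ)/def2-TZVP//B3LYP-D3(BJ)/def2-SVP in the gas phase.

Next we go to the geometry of the saddle point, which has a single imaginary frequency of 436i cm-1. We take the carbon-carbon contact now, and the optimised structure has a C8-C7 distance of 2.32 Å at the transition state. The forecast of 2.15 Å for C8-C7 was 0.17 Å too short.

Then comes the carbon-oxygen contact, where the same structure has an O2-C1 distance of 2.09 Å. The forecast of 2.35 Å for O2-C1 was 0.26 Å too long.

For scale, we write beside these a C8-C7 distance of 1.51 Å at the product end of the path and an O2-C1 distance of 1.35 Å.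

How far have the bonds come? By bond order is meant the Wiberg bond order in the IAO basis, by charge the IAO charge, at B3LYP-D3(BJ)/def2-SVP. The two new bonds show a C8-C7 bond order of 0.28 at the transition state and an O2-C1 bond order of 0.32. Within partner A we find a C8-S3 bond order of 1.31 and an O2-S3 bond order of 1.15. Partner B has a C7-C1 bond order of 2.47.

Watching the motion over the saddle point, we note that of the stretching of the two forming bonds in the imaginary mode, C8-C7 makes up 54%. Along the whole route, along the path the bonds change in one stage, and along the path C8-C7 and O2-C1 change together.

The two forming bonds have made 27% of their change in bond order on average at the transition state. The blind forecast that the transition state would be central does not hold: the saddle point is early.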